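At the reactant end of the path stand two partners, and the whole change is drawn as `C[N+:6](=[CH2:5])[N-:8]C(=O)C(F)(F)F.Brc1ccc([C:3]#[CH:2])cc1>>C[N:6]1[CH2:5][CH:2]=[C:3](c2ccc(Br)cc2)[N:8]1C(=O)C(F)(F)F`. The step drawn here, read from left to right, is a 1,3-dipolar cycloaddition of an azomethine imine to an alkyne. In the first partner, N6 carries a methyl group and a formal positive charge; it is double-bonded to the methylene carbon C5 and single-bonded to N8. N8 carries the formal negative charge and a carbonyl group that ends in a trifluoromethyl group. In the second partner, C2 is the terminal alkyne carbon with its hydrogen, and C3 bears a para-bromophenyl ring; these two carbons share a triple bond. Two bonds form: C5-C2 joins the methylene carbon to the terminal alkyne carbon, and N8-C3 joins the acylated nitrogen to the aryl-bearing carbon. C5-N6 drops to a single bond, and C2-C3 drops from a triple to a double bond. The drawn product carries no formal charge on N6 or N8. The product holds a five-membered ring with its two nitrogens side by side, the methyl group on one of them and the carbonyl group on the other.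

To follow this change along the path, two conventions are needed. Throughout, the level is B3LYP-D3(BJ)/def2-SVP in the gas phase, the energies are given in electronic energy and a barrier is counted from the complex of the two partners, unless something else is named. In addition, the bond orders are of Wiberg's kind, in the IAO basis. For the atom pairs C5, C2 and N8, C3, 1% of the way along the stretch of the path in which the bonds change, the electronic energy at B3LYP-D3(BJ)/def2-SVP in the gas phase lies 4.1 kcal/mol above the complex of the two partners; C5-C2 measures 2.59 Å (bond order 0.08), N8-C3 measures 2.86 Å (0.03).

Do C5-C2 and N8-C3 change together or one after the other? Along the path C5-C2 changes before N8-C3. Along the path the bonds change in one stage. In numbers along the stretch, C5-C2 has made half of its change by 29% of the stretch of the path in which the bonds change, and N8-C3 has made half of its change by 71% of that stretch.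

Where does the transition state lie? The transition state is reached at 23% of that stretch. How far have the two forming bonds come there? The two forming bonds have made 24% of their change in bond order at the transition state, on average: by that measure (under 40% early, over 60% late) it is early; where it lies on the way, in per cent of the stretch, is another measure. Which of the two has come further at that point? C5-C2 is further along than N8-C3 at the transition state. How high is the transition state? The climb comes out as a barrier of 8.7 kcal/mol above the complex of the two partners, in electronic energy at B3LYP-D3(BJ)/def2-SVP in the gas phase. Beside it stands a barrier of 14.1 kcal/mol above the complex of the two partners, in electronic energy at ωB97M-V/def2-TZVP//B3LYP-D3(BJ)/def2-SVP in the gas phase.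

For the same atom pairs, 24% of the way along the stretch of the path in which the bonds change, the electronic energy at B3LYP-D3(BJ)/def2-SVP in the gas phase lies 8.6 kcal/mol above the complex of the two partners; C5-C2 measures 2.06 Å (bond order 0.40), N8-C3 measures 2.70 Å (0.12). From the point at 24% of that stretch the energy has 59.5 kcal/mol yet to fall to the minimum at the product end of the path. The calculation gives a reaction energy of -50.9 kcal/mol between the minima at the two ends of the path, in electronic energy at B3LYP-D3(BJ)/def2-SVP in the gas phase.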